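`N#C[C:2]([CH:8]=[CH2:4])=[CH2:1].C[C:3](c1ccccc1)=[S:7]`

Student: You keep saying "the barrier" of this step, but which number is it, when one saddle point can be quoted in several ways?

Tutor: C1-C3 and C4-S7 are the two new bonds to be made, in this reaction: `N#C[C:2]([CH:8]=[CH2:4])=[CH2:1].C[C:3](c1ccccc1)=[S:7]>>C[C@@:3]1(c2ccccc2)[CH2:1][C:2](C#N)=[CH:8][CH2:4][S:7]1`. Atoms C1, C2, C8 and C4 belong to the diene, with the cyano group on C2. Atoms C3 and S7 belong to the thiocarbonyl partner, whose C3 carries a methyl group and a phenyl group. C3-S7 drops to a single bond. C1-C2 drops to a single bond, C8-C4 likewise drops to a single bond, and C2-C8 rises to a double bond. C1, C2, C8, C4, S7 and C3 end up in one six-membered ring. As drawn, from left to right, this step is a hetero-Diels-Alder reaction of a diene with a thiocarbonyl compound.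

Now to your question, which is really several. How high is the saddle point above the two separate molecules? Does that height stay put once the energy is something other than bare electronic energy? How far does each further term move it, and in which direction? What does the standard state do? Every number that follows is a correct one for the same saddle point, as long as its kind is named.

Every height needs a convention. In what comes next, the level is ωB97M-V/def2-TZVP//B3LYP-D3(BJ)/def2-SVP in the gas phase, the energies are given in electronic energy and a barrier is counted from the separated molecules, unless something else is named. On that convention the saddle point sits at a 13.1 kcal/mol barrier in electronic energy above the separated molecules at ωB97M-V/def2-TZVP//B3LYP-D3(BJ)/def2-SVP in the gas phase. This is the bare figure, the one that all the other kinds of energy start from.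

Let us go one kind of energy at a time. Zero-point energy is the vibrational energy that a molecule keeps even in its ground state. Once it is included, the calculation places the saddle point at a 14.3 kcal/mol barrier in electronic energy with zero-point energy above the separated molecules at ωB97M-V/def2-TZVP//B3LYP-D3(BJ)/def2-SVP in the gas phase.

Enthalpy is the next kind. Here the saddle point stands at a 13.8 kcal/mol barrier in enthalpy above the separated molecules at ωB97M-V/def2-TZVP//B3LYP-D3(BJ)/def2-SVP in the gas phase. The barrier, counted from the separated molecules, moves by 0.7 kcal/mol when enthalpy takes the place of electronic energy at B3LYP-D3(BJ)/def2-SVP in the gas phase: the two values count as about the same.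

What happens in free energy? The computed value is a 27.6 kcal/mol barrier in free energy (harmonic, 1 atm) above the separated molecules at ωB97M-V/def2-TZVP//B3LYP-D3(BJ)/def2-SVP in the gas phase. The barrier, counted from the separated molecules, rises by 14.5 kcal/mol when free energy (harmonic, 1 atm) takes the place of electronic energy at B3LYP-D3(BJ)/def2-SVP in the gas phase.

The treatment of the low modes comes next, and with it we arrive at a 28.5 kcal/mol barrier in free energy (low modes after Grimme, 1 atm) above the separated molecules at ωB97M-V/def2-TZVP//B3LYP-D3(BJ)/def2-SVP in the gas phase. The barrier, counted from the separated molecules, rises by 15.4 kcal/mol when free energy (low modes after Grimme, 1 atm) takes the place of electronic energy at B3LYP-D3(BJ)/def2-SVP in the gas phase.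

The last setting is the standard state. With harmonic modes the saddle point now lies at a 25.8 kcal/mol barrier in free energy (harmonic, 1 M) above the separated molecules at ωB97M-V/def2-TZVP//B3LYP-D3(BJ)/def2-SVP in the gas phase. With the other treatment of the low modes it lies at a 26.6 kcal/mol barrier in free energy (low modes after Grimme, 1 M) above the separated molecules at ωB97M-V/def2-TZVP//B3LYP-D3(BJ)/def2-SVP in the gas phase.

And where does the step lead, once the ring has closed? The step ends with a -25.7 kcal/mol reaction energy in electronic energy between the minima at the two ends of the path at B3LYP-D3(BJ)/def2-SVP in the gas phase. The ring closure comes with a -30.0 kcal/mol reaction energy in electronic energy between the minima at the two ends of the path at ωB97M-V/def2-TZVP//B3LYP-D3(BJ)/def2-SVP in the gas phase.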